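In `CN(C)C(=O)[CH2:3][N+:8]#[C-:5]>>CN(C)C(=O)[CH2:3][C:5]#[N:8]`, C3-C5 forms and C3-N8 breaks.

The step drawn here, read from left to right, is a rearrangement of an isocyanide to a nitrile.

What is the molecule on the left? It is a dimethylamide whose carbonyl carbon is bonded to the methylene carbon C3, and C3 carries an isocyano group through N8. N8 is triply bonded to the terminal atom C5; N8 bears a formal positive charge and C5 a formal negative charge.

What is the molecule on the right? It is again a dimethylamide with the methylene carbon C3 on its carbonyl carbon, and C3 now carries a cyano group through C5. C5 is triply bonded to the terminal atom N8, and neither atom bears a formal charge.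

Where do the two bonds leave the atoms? The methylene carbon is joined to the atom that was terminal, and N8 becomes the terminal atom.

What else sits at the reacting atoms? C3 bears two hydrogens and the carbonyl carbon.

Electronic energies in the gas phase are used throughout; one set of geometries, optimised at B3LYP-D3(BJ)/def2-SVP, serves both levels; a reaction energy is the difference between the reactant and the product, each at its lowest located minimum.

This step's reaction energy reads -21.3 kcal/mol at B3LYP-D3(BJ)/def2-SVP and -21.7 kcal/mol at ωB97M-V/def2-TZVP; that is a shift of -0.4 kcal/mol.

For this class (192 counted steps), the shift has a median of -0.5 kcal/mol, eight of ten from -0.6 kcal/mol to -0.3 kcal/mol; among those counted, this step lies inside that span.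

For a further step of this class, take 0.5 kcal/mol off the value at B3LYP-D3(BJ)/def2-SVP, and the result estimates its reaction energy at ωB97M-V/def2-TZVP, give or take 0.2 kcal/mol (how far the span above reaches from its median); the margin is on the shift between the two levels alone, not on how accurate either level is.

This step by the rule: -21.3 kcal/mol less 0.5 kcal/mol comes to -21.8 kcal/mol, where ωB97M-V/def2-TZVP gives -21.7 kcal/mol; the difference, 0.1 kcal/mol, is inside the margin.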